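At the reactant end of the path stand two small molecules, `C[C:2](C)=[S+:9][O-:8]` and `C[C:5]#[C:7]C`. A synthetic chemist reads a drawing like this by counting atoms and bonds, so that is where to begin. In the sulfur partner, C2 carries two methyl groups and is double-bonded to S9. S9 has a formal positive charge and is bonded to O8, which has a formal negative charge. That makes a chain of three atoms, with carbon at one end and oxygen at the other. In the other partner, C5 and C7 are joined by a triple bond, and each of them carries one methyl group.

The product is `C[C:2]1(C)[S:9][O:8][C:7](C)=[C:5]1C`, a ring of five atoms: C2, C5, C7, O8 and S9. All four methyl groups stay where they were, two on C2, one on C5 and one on C7. The formal charges on S9 and O8 are gone from the drawing. Comparing the two ends, two bonds form, C2-C5 and O8-C7. C2-S9 drops to a single bond. C5-C7, a triple bond in the reactant, is a double bond in the product.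

The drawing leaves several things open, and they are the ones that matter to anyone planning to make this ring. How high is the barrier? Where on the path does the transition state lie? Do C2-C5 and O8-C7 change together or one after the other? And does the path stop at an intermediate on the way?

To follow the path, the convention has to be clear: the level is B3LYP-D3(BJ)/def2-SVP in the gas phase and the energies are given in electronic energy, unless something else is named; a barrier is counted from the complex of the two partners. The charges are IAO charges and the bond orders are of Wiberg's kind, in the IAO basis.

The two distances to watch are C2-C5 and O8-C7. At 24% of the stretch of the path in which the bonds change the electronic energy at B3LYP-D3(BJ)/def2-SVP in the gas phase is 21.8 kcal/mol above the complex of the two partners, with C2-C5 at 2.41 Å (bond order 0.18), O8-C7 at 2.29 Å (0.16).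

The next place to look is the top of the barrier, the part of the path that a chemist planning this reaction cares about. Where does the transition state lie? The transition state lies at 37% of the stretch of the path in which the bonds change, and judged by how far the bond changes have come, the transition state is early.

Then comes the height of that top. The calculation gives a barrier of 24.0 kcal/mol in electronic energy above the complex of the two partners at B3LYP-D3(BJ)/def2-SVP in the gas phase. Beside it stands a barrier of 30.9 kcal/mol in electronic energy above the complex of the two partners at ωB97M-V/def2-TZVP//B3LYP-D3(BJ)/def2-SVP in the gas phase.

Now the two new bonds, each taken on its own. C2-C5 reaches half of its change at 48% of the stretch of the path in which the bonds change, and O8-C7 reaches half of its change at 56% of that stretch.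

And the intermediate? The path has a single stage.

What remains is the product end of the stretch, where the two new bonds can be read against the drawn ring. At 96% of the stretch of the path in which the bonds change the electronic energy at B3LYP-D3(BJ)/def2-SVP in the gas phase is 30.2 kcal/mol below the complex of the two partners, with C2-C5 at 1.63 Å (bond order 0.93), O8-C7 at 1.47 Å (0.96).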